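I read the structures before anything else. `CN(C)C(=O)c1cc[n:4]cc1` is a six-membered ring with one nitrogen in it. That nitrogen is N4. Both ring neighbours of N4 carry one hydrogen each and no other group. The dimethylamide group stands on the ring carbon opposite N4. `C[CH2:9][Br:5]` is short: a methyl group, then C9, then Br5. C9 is a methylene carbon, so it holds two hydrogens, the methyl group and Br5.

I write out the whole step. It is `CN(C)C(=O)c1cc[n:4]cc1.C[CH2:9][Br:5]>>CN(C)C(=O)c1cc[n+:4]([CH2:9]C)cc1.[Br-:5]`.

Now I do the bookkeeping on the right side. N4 has a formal positive charge and holds C9 as part of an ethyl group. Br5 stands alone with a negative charge. N4-C9 forms. C9-Br5 breaks. Those are the two bonds that change, and they meet at C9. N4 has two ring bonds on the left and three bonds on the right. C9 has one partner on each side: Br5 on the left, N4 on the right. The dimethylamide group is the same on both sides. I have the ledger.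

As drawn, from left to right, this step is a Menshutkin-type alkylation of an azine at nitrogen by an alkyl halide.

I want numbers now, and I fix what they mean. Barriers are counted from the complex of the two partners; unless something else is named they are given in electronic energy, in a conductor-like polarizable continuum model of acetonitrile, at B3LYP-D3(BJ)/ma-def2-SVP (with p functions on hydrogen); the geometries were optimised in that medium too. The charges are IAO charges and the bond orders are of Wiberg's kind, in the IAO basis.

My attention goes to C9, with N4 on one side of it and Br5 on the other. In the calculation, at 2% of the stretch of the path in which the bonds change the electronic energy at B3LYP-D3(BJ)/ma-def2-SVP (with p functions on hydrogen) in a conductor-like polarizable continuum model of acetonitrile is 7.7 kcal/mol above the complex of the two partners, with N4-C9 at 2.65 Å (bond order 0.04), C9-Br5 at 2.08 Å (0.88).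

I stay on the path and go to its top. Where does the transition state lie? The transition state lies at 44% of the stretch of the path in which the bonds change. I mark that place.

How high is it? The calculation gives a barrier in electronic energy above the complex of the two partners at B3LYP-D3(BJ)/ma-def2-SVP (with p functions on hydrogen) in a conductor-like polarizable continuum model of acetonitrile that comes to 16.3 kcal/mol. Right beside it stands a barrier in electronic energy above the complex of the two partners at ωB97M-V/def2-TZVP//B3LYP-D3(BJ)/ma-def2-SVP (with p functions on hydrogen) in a conductor-like polarizable continuum model of acetonitrile that comes to 21.1 kcal/mol.

How far have the bond changes come at that top? Judged by how far the bond changes have come at the transition state, 41% on average (under 40% early, over 60% late), the transition state is central; the per cent of the stretch says where it lies on the way, which is another measure.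

I note the profile as a whole. The path has a single stage.

Now I read N4-C9 and C9-Br5 again, on the other side of the top. At 73% of the stretch of the path in which the bonds change the electronic energy at B3LYP-D3(BJ)/ma-def2-SVP (with p functions on hydrogen) in a conductor-like polarizable continuum model of acetonitrile is 8.8 kcal/mol above the complex of the two partners, with N4-C9 at 1.91 Å (bond order 0.63), C9-Br5 at 2.79 Å (0.14). At 73% of that stretch the path is not yet at its end: the energy there lies 31.6 kcal/mol above the minimum at the product end of the path. The computed path has a reaction energy of -22.8 kcal/mol in electronic energy between the minima at the two ends of the path at B3LYP-D3(BJ)/ma-def2-SVP (with p functions on hydrogen) in a conductor-like polarizable continuum model of acetonitrile.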